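A: Start at the reactant end, with every bond still as drawn. The molecule is `C[C@H]1[NH:8][C@H:6]1[C:4]#[CH:3]`, a three-membered ring made of N8, C6 and the carbon that bears the methyl group. C6 carries H6 and the ethynyl group, in which C4 is triply bonded to C3.

B: And the product end?

A: That is `C[C@@H]([NH2:8])[C-:6]=[C:4]=[CH+:3]`. The ring is open, the nitrogen has become an amino group on the methyl-bearing carbon, and C6 is drawn with a negative charge, C3 with a positive one.

B: So list the changes for me.

A: N8-H6 forms. C6-H6 breaks. N8-C6 breaks. In the drawing, C6-C4 rises to a double bond and C4-C3 drops to a double bond.

B: H6 moves from C6 to its direct neighbour N8. Which atoms make up the reacting ring, then?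

A: N8, C6 and H6, a ring of three atoms at the transition state.

B: My questions are these. How many stages does the path have? Where on it does the transition state lie? How high is it? And where do the three bonds around H6 stand at points on either side of the top?

A: The stages can be dealt with at once: the path has a single stage.

B: Before you give me energies or bond orders, state the conventions.

A: For the energies, barriers are counted from the minimum at the reactant end of the path; unless something else is named they are given in electronic energy, in the gas phase, at B3LYP-D3(BJ)/def2-SVP. For the bonding, the bond orders are of Wiberg's kind, in the IAO basis.

B: Good. Take a point on the reactant side. I want to look at the distance from H6 to N8 there, and at the ring bond N8-C6.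

A: The calculation gives that at 25% of the stretch of the path in which the bonds change the electronic energy at B3LYP-D3(BJ)/def2-SVP in the gas phase is 45.4 kcal/mol above the minimum at the reactant end of the path, with N8-H6 at 1.58 Å (bond order 0.09), C6-H6 at 1.13 Å (0.81), N8-C6 at 1.78 Å (0.81).

B: Now the top itself. Where is it?

A: According to the calculation, the transition state lies at 43% of the stretch of the path in which the bonds change. As for its character, judged by how far the bond changes have come, the transition state is central.

B: And the height?

A: The calculation gives a barrier of 61.0 kcal/mol in electronic energy above the minimum at the reactant end of the path at B3LYP-D3(BJ)/def2-SVP in the gas phase. A single-point energy on the same geometry gives a barrier of 62.7 kcal/mol in electronic energy above the minimum at the reactant end of the path at ωB97M-V/def2-TZVP//B3LYP-D3(BJ)/def2-SVP in the gas phase.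

B: Where does each of the three bonds pass the midpoint of its own change?

A: For the two bonds to the hydrogen, C6-H6 reaches half of its change at 42% of the stretch of the path in which the bonds change, and N8-H6 reaches half of its change at 43% of that stretch. For the ring bond, N8-C6 reaches half of its change at 48% of that stretch.

B: I will leave those three positions as they are and call no sequence from them. One more look at the molecule, then, on the product side of the top. What I want to see is where H6 stands between C6 and N8, and what remains of N8-C6.

A: There the calculation finds that at 49% of the stretch of the path in which the bonds change the electronic energy at B3LYP-D3(BJ)/def2-SVP in the gas phase is 59.4 kcal/mol above the minimum at the reactant end of the path, with N8-H6 at 1.13 Å (bond order 0.62), C6-H6 at 1.46 Å (0.26), N8-C6 at 1.82 Å (0.62).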